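In `C[C:3]#[N+:6][S-:2].C[C:7](C)=[CH:5]C=O>>C[C:3]1=[N:6][S:2][C:7](C)(C)[C@H:5]1C=O` the bonds to be made are C3-C5 and S2-C7, and the bonds that stay but are reduced in order are C3-N6 and C5-C7. The step drawn here, read from left to right, is a 1,3-dipolar cycloaddition of a nitrile sulfide to an alkene.

Taken atom by atom, the nitrile sulfide `C[C:3]#[N+:6][S-:2]` offers a chain of three reacting atoms: C3, N6 and S2. C3 carries a methyl group and is joined to N6 by a triple bond as drawn. N6 bears the formal positive charge, and S2, the terminal atom, bears the formal negative charge and carries no further group. C3 and S2 are the two ends of the dipole, and these are the atoms that take up the new bonds.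

The alkene `C[C:7](C)=[CH:5]C=O` offers C5 and C7, joined by a double bond. C7 bears two methyl groups and has no hydrogen. C5 bears one hydrogen and an aldehyde group, whose carbonyl carbon is attached directly to C5, so a carbon-oxygen double bond stands next to the reacting alkene.

The labels fix the pairing. C3, the end of the dipole with the methyl group, is joined to C5, the alkene carbon with the aldehyde group. S2 is joined to C7, the alkene carbon with the two methyl groups. The new bond at sulfur thus ends on a carbon without hydrogen, and the new carbon-carbon bond ends on a carbon that keeps its hydrogen.

The product `C[C:3]1=[N:6][S:2][C:7](C)(C)[C@H:5]1C=O` is a five-membered ring of C3, N6, S2, C7 and C5. In it C3-N6 is drawn as a double bond, N6 stays joined to S2, and C5-C7 drops to a single bond. The formal charges of the dipole are gone from the drawing, and the product is neutral. C3 keeps its methyl group, C7 its two methyl groups, and C5 its aldehyde group and its hydrogen. C5 is drawn as a stereocentre. The aldehyde group is the same group on both sides of the arrow.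

A bond's progress is the share made of its change in Wiberg bond order from end to end of the path; the energies, electronic, in the gas phase, at B3LYP-D3(BJ)/def2-SVP, count from the complex of the two partners. 14.1 kcal/mol is the barrier, -24.6 kcal/mol the reaction energy. The saddle point has C3-C5 at 2.27 Å (bond order 0.27) and S2-C7 at 2.55 Å (bond order 0.35). The 410 steps of its class, computed alike, have a median of 27% for how far the two forming bonds have come at the saddle point, and eight of ten lie between 22% and 32%; here it is 33% on the mean: this step lies at the upper edge of that span, within a point of its end. These steps split at their median reaction energy, -33.6 kcal/mol: the more downhill half has its saddle points at a median of 26%, the other half at 29%: in this class the bonds have come less far at the saddle points of the more downhill steps; this step is of the less downhill half. Its class beside two others computed alike, in the order of their median reaction energies; each gives that median and the median of how far the bonds have come at the saddle points: this step's own class, 410 steps: -33.6 kcal/mol, 27%; 209 steps of the kind a four-electron ring opening of a 2H-oxete: -27.6 kcal/mol, 48%; 58 steps of the kind a 1,5-electrocyclisation of a vinyldiazo compound to a 3H-pyrazole: -2.4 kcal/mol, 41%. A next step of this step's class has 5 points to allow for around the class's median: eight of ten or more of its steps keep within that; less far the more downhill that next step is. B3LYP-D3(BJ)/def2-SVP puts this step's reaction energy too high: on the same geometries ωB97M-V/def2-TZVP gives -35.3 kcal/mol. At ωB97M-V/def2-TZVP the median reaction energy for this step's class would be about -44 kcal/mol in place of -33.6 kcal/mol. At ωB97M-V/def2-TZVP the median reaction energy for the 1,5-electrocyclisation of a vinyldiazo compound to a 3H-pyrazole would be about -9 kcal/mol in place of -2.4 kcal/mol.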